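Take the step as drawn: `c1cc(-c2c([c:9]cc(C)n2)N(C(=O)c2c(cc(C(F)(F)F)cc2)F)C[CH:4]=[CH2:3])ccc1F>>Fc1ccc(-c2c3N(C(c4ccc(cc4F)C(F)(F)F)=O)C[C@@H:4]([CH2:3])[c:9]3cc(n2)C)cc1`. What sits on the reacting atoms? C9 is the radical carbon of a pyridine ring, and it bears no hydrogen. One ring neighbour of C9 carries a nitrogen, and that nitrogen holds two groups: the allyl group, and a carbonyl group joined to an aryl ring with a fluorine and a trifluoromethyl group. C4 is the inner alkene carbon of the allyl group, bonded to the methylene on nitrogen, and C3 is its terminal methylene. As drawn, the step is a five-membered ring closure by an aryl radical onto an allyl group.

Which bonds have to change? One bond forms, C4-C9, and none breaks. C3-C4 falls to a single bond, and in the product the radical centre is drawn on C3. So you have two questions about the geometry. How far apart are C4 and C9 in the transition state, and what does the alkene bond look like there?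

For the new bond, you find C4-C9 at 2.29 Å in the transition state, against C4-C9 measuring 1.52 Å at the path's product end. And the alkene bond? Compare C3-C4 measuring 1.32 Å at the path's start, C3-C4 measuring 1.35 Å in the transition state and C3-C4 measuring 1.48 Å in the path's last minimum.

Now you can turn to the energies. Behind both geometries and energies stands OrbMol v2, which is a neural network potential. Counting starts at the path's first minimum, with gas-phase electronic energy. How high is the climb? This step has a barrier of 2.5 kcal/mol. And where does the step finish? The calculation places it at a reaction energy of -33.7 kcal/mol, from one end of the path to the other. The path was followed from a single starting conformer. The potential was fitted to ωB97M-V with def2-TZVPD.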